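`[Pd+:6]([c:4]1c(-c2nc(on2)C)nc2nc(c(CC)c(n21)C)OC)(<-[P:5](C(C)(C)C)(C(C)(C)C)C(C)(C)C)<-[OH:3][B-:1]1([c:2]2ccc(F)cc2)OCCO1>>[Pd:6]([c:4]1c(-c2nc(on2)C)nc2n1c(C)c(CC)c(n2)OC)(<-[P:5](C(C)(C)C)(C(C)(C)C)C(C)(C)C)(<-[OH:3][B:1]1OCCO1)[c:2]1ccc(cc1)F`

I'll start at the far end of the heteroaryl side, at the methyl group on a five-membered ring holding two nitrogens and one oxygen. That ring hangs from a fused pair, a five-membered ring sharing an edge with a six-membered ring, and the six-membered ring carries a methoxy group, an ethyl group and a methyl group. Next to the carbon bearing the hanging ring sits C4, and C4 goes straight to Pd6, which the drawing marks with a positive charge. Two arrows also reach Pd6, one from P5 and one from O3. P5 belongs to tri-tert-butylphosphine. O3 is a hydroxyl oxygen that also sits on B1, which carries a negative charge. B1 has a five-membered ring through two further oxygens and an ethylene link, and its fourth bond goes to C2 of a fluorophenyl ring, with fluorine opposite C2. At the end, both charges are gone from the drawing.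

The change drawn is a transmetalation from a bound boronate. The group on the move is that fluorophenyl ring. Both energies and geometries were produced by OrbMol v2, a neural network potential. The drawing leaves a few things open, and these are my questions. Only this step of the coupling was computed, starting from the bound boronate. Does C2 touch the metal before the step begins? What shape does Pd6 take at the top of the climb? What does the step cost?

The drawing leaves it out, but C2 bridges B1 and Pd6 from the start. Pd6-C2 measures 2.14 Å at the saddle point, against 2.39 Å at the start and 2.04 Å at the end. At the start C2-B1 is 1.63 Å, at the saddle point 1.96 Å. The bond Pd6-C2 is completed, and C2-B1 is lost. At the saddle point the four atoms on Pd6 pair off, C2 across from P5 and O3 across from C4. The angle C4-Pd6-C2 reads 87° in the transition structure, against 99° at the start and 81° at the end. At the start the angle C4-Pd6-O3 is 166°, at the saddle point 164°, at the end 165°. Pd6-P5 runs from 2.36 Å at the start to 2.43 Å at the saddle point and to 2.52 Å at the end. Pd6-C4 keeps the value 1.97 Å from start to end. The potential was trained to match ωB97M-V/def2-TZVPD. Now the energies.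

Counting starts at the starting minimum, with gas-phase electronic energy. The step takes a climb of 8.5 kcal/mol to the saddle point. One initial conformer underlies the barrier. The end lies 3.6 kcal/mol below the start. That leaves 12.1 kcal/mol for the reverse step.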